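In `Fc1ccc(/[CH:6]=[S+:4]/[O-:7])cc1.CS[CH:1]=[CH2:2]>>CS[C@@H:1]1[C@H:6](c2ccc(F)cc2)[S:4][O:7][CH2:2]1` two bonds have to be made, C6-C1 and O7-C2. As drawn, from left to right, this step is a 1,3-dipolar cycloaddition of a sulfine (a thiocarbonyl oxide) to an alkene. C6 carries the para-fluorophenyl group and is doubly bound to S4, which bears a formal positive charge and holds O7, the end with the formal negative charge. C1 carries the methylthio group, and C2 is the methylene end of the alkene. The drawing marks no bond as broken outright, yet C6-S4 drops to a single bond, and C1-C2 drops to a single bond as well. The ring of the product has five atoms: C1, C6, S4, O7 and C2. At the transition state the reacting atoms form a ring of five atoms, endo with respect to the methylthio group.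

How high is the barrier of this step? And what becomes of that number when the kind of energy or the starting point of the count is changed? What follows is electronic energy at ωB97M-V/def2-TZVP on geometries from B3LYP-D3(BJ)/def2-SVP in the gas phase wherever nothing else is named, with each barrier counted from the separated molecules. On that convention the climb to the saddle point comes out as a barrier of 17.7 kcal/mol in electronic energy above the separated molecules at ωB97M-V/def2-TZVP//B3LYP-D3(BJ)/def2-SVP in the gas phase.

What happens once the vibrations enter? With zero-point energy included, the same saddle point stands at a barrier of 19.4 kcal/mol in electronic energy with zero-point energy above the separated molecules at ωB97M-V/def2-TZVP//B3LYP-D3(BJ)/def2-SVP in the gas phase. Enthalpy gives a barrier of 18.5 kcal/mol in enthalpy above the separated molecules at ωB97M-V/def2-TZVP//B3LYP-D3(BJ)/def2-SVP in the gas phase. In free energy the climb comes to a barrier of 33.9 kcal/mol in free energy (harmonic, 1 atm) above the separated molecules at ωB97M-V/def2-TZVP//B3LYP-D3(BJ)/def2-SVP in the gas phase. The treatment of low modes after Grimme gives each vibration an entropy between that of a harmonic oscillator and that of a free rotor, the closer to the rotor the softer the vibration, while zero-point energy and enthalpy stay harmonic. With low modes treated in this way, the saddle point carries a barrier of 33.9 kcal/mol in free energy (low modes after Grimme, 1 atm) above the separated molecules at ωB97M-V/def2-TZVP//B3LYP-D3(BJ)/def2-SVP in the gas phase. The remaining change of kind concerns the standard state, and there the calculation arrives at a barrier of 32.0 kcal/mol in free energy (low modes after Grimme, 1 M) above the separated molecules at ωB97M-V/def2-TZVP//B3LYP-D3(BJ)/def2-SVP in the gas phase. The harmonic counterpart in that standard state is a barrier of 32.0 kcal/mol in free energy (harmonic, 1 M) above the separated molecules at ωB97M-V/def2-TZVP//B3LYP-D3(BJ)/def2-SVP in the gas phase.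

A further question remains open: from where is the barrier counted? Up to this point the zero has been the separated molecules. The two partners can also be taken from the complex that they form, and the same saddle point then stands at a barrier of 24.3 kcal/mol in electronic energy above the complex of the two partners at ωB97M-V/def2-TZVP//B3LYP-D3(BJ)/def2-SVP in the gas phase. In free energy the complex gives a barrier of 26.7 kcal/mol in free energy (low modes after Grimme, 1 M) above the complex of the two partners at ωB97M-V/def2-TZVP//B3LYP-D3(BJ)/def2-SVP in the gas phase. Counted from the complex of the two partners the barrier in electronic energy at B3LYP-D3(BJ)/def2-SVP in the gas phase is 10.1 kcal/mol higher than counted from the separated molecules. One caution: in a basis of this size each partner borrows the other's basis functions once the two are close, which lowers the complex and the transition state by a few kcal/mol against the separated molecules (basis-set superposition).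

Where does the step lead? The step ends with a reaction energy in electronic energy between the minima at the two ends of the path at B3LYP-D3(BJ)/def2-SVP in the gas phase that comes to -29.6 kcal/mol. The close of the path stands at a reaction energy in electronic energy between the minima at the two ends of the path at ωB97M-V/def2-TZVP//B3LYP-D3(BJ)/def2-SVP in the gas phase that comes to -27.3 kcal/mol.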